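Structures first, as drawn: `c1ccc(-c2cccc[n:5]2)cc1.[CH2:9]1[O:7][O:6]1>>c1ccc(-c2cccc[n+:5]2[O-:7])cc1.[CH2:9]=[O:6]`. One partner is a pyridine ring whose nitrogen, N5, has a ring carbon bearing a phenyl group right next to it. The other partner is a three-membered ring of one carbon and two oxygens. C9 is its methylene carbon, and O7 and O6 are bonded to each other as well as to C9. As drawn, from left to right, this step is an oxidation of a pyridine at nitrogen to its N-oxide by a dioxirane. To reach the products, N5-O7 forms, O7-O6 breaks and O7-C9 breaks. O6-C9 rises to a double bond in formaldehyde.

From the structures alone, the forecaster reasoned that the nitrogen lone pair would attack O7 along the line of the oxygen-oxygen bond. It thought that weak bond would make O7 electrophilic and easy to hand over. The forecaster judged that the phenyl group could rotate out of the way and would add only slightly to the barrier. Charge separation at the transition state was expected to keep the barrier from vanishing. For the overall energy, the forecaster reasoned that opening the ring and breaking the weak oxygen-oxygen bond would cost little. It expected the new carbon-oxygen double bond and the nitrogen-oxygen bond of the N-oxide to return a great deal of energy.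

Now to energies: unless the sentence names something else, read every energy as electronic energy at ωB97M-V/def2-TZVP on geometries from B3LYP-D3(BJ)/def2-SVP in the gas phase and every barrier as measured from the separated molecules. The climb to the saddle point comes out as a 19.7 kcal/mol barrier at ωB97M-V/def2-TZVP//B3LYP-D3(BJ)/def2-SVP in the gas phase, in electronic energy, above the separated molecules. The blind forecast of 9.0 kcal/mol for the barrier in electronic energy above the separated molecules at ωB97M-V/def2-TZVP//B3LYP-D3(BJ)/def2-SVP in the gas phase turned out 10.7 kcal/mol too low.

Where does the count start? The two partners also form a complex at the reactant end of the path, and that minimum is a starting point of its own. From there the calculation has a 25.2 kcal/mol barrier at ωB97M-V/def2-TZVP//B3LYP-D3(BJ)/def2-SVP in the gas phase, in electronic energy, above the complex of the two partners. Counted from the complex of the two partners the barrier in electronic energy at B3LYP-D3(BJ)/def2-SVP in the gas phase is 7.1 kcal/mol higher than counted from the separated molecules. Keep basis-set superposition in mind: with a double-zeta basis, partners that sit close use each other's basis functions, so the complex and the saddle point both come out a few kcal/mol too low relative to the separated molecules.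

Next question: what does the level of theory do when the structures stay untouched? One set of structures, the saddle point and the minima on both sides as optimised at B3LYP-D3(BJ)/def2-SVP, gives a barrier in electronic energy above the separated molecules in the gas phase of 8.9 kcal/mol at B3LYP-D3(BJ)/def2-SVP, 13.3 kcal/mol at B3LYP/6-31G(d), 8.5 kcal/mol at B3LYP-D3(BJ)/6-31G(d) and 19.7 kcal/mol at ωB97M-V/def2-TZVP. Two shifts go with that comparison. Set against B3LYP-D3(BJ)/def2-SVP, B3LYP/6-31G(d)//B3LYP-D3(BJ)/def2-SVP raises the barrier, counted from the separated molecules, by 4.4 kcal/mol; both barriers are in electronic energy in the gas phase. Set against B3LYP-D3(BJ)/def2-SVP, B3LYP-D3(BJ)/6-31G(d)//B3LYP-D3(BJ)/def2-SVP moves the barrier, counted from the separated molecules, by 0.4 kcal/mol: the two values count as about the same; both barriers are in electronic energy in the gas phase.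

Last, where the step leads. The geometry's own level has a reaction energy of -32.3 kcal/mol at B3LYP-D3(BJ)/def2-SVP in the gas phase, in electronic energy, between the minima at the two ends of the path. The path shows a reaction energy of -26.4 kcal/mol at ωB97M-V/def2-TZVP//B3LYP-D3(BJ)/def2-SVP in the gas phase, in electronic energy, between the minima at the two ends of the path. The calculation also finds a reaction energy of -25.5 kcal/mol at ωB97M-V/def2-TZVP//B3LYP-D3(BJ)/def2-SVP in the gas phase, in electronic energy, between the separate, relaxed molecules of the two sides. The blind forecast of -65.0 kcal/mol for the reaction energy in electronic energy between the separate, relaxed molecules of the two sides at ωB97M-V/def2-TZVP//B3LYP-D3(BJ)/def2-SVP in the gas phase turned out 39.5 kcal/mol too low.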